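I start with the drawing: `C[N:2]=[N+:9]=[N-:6].COC[C:1]1=[CH:8]CCC1>>COC[C@:1]12CCC[C@H:8]1[N:6]=[N:9][N:2]2C`. Partner A is `C[N:2]=[N+:9]=[N-:6]`, which bears N2, N6 and N9, and partner B is `COC[C:1]1=[CH:8]CCC1`, which bears C1 and C8. I look at what sits on each reacting atom. N2 carries a methyl group. N6 is the terminal nitrogen and carries no substituent. N9 sits between them. C1 carries the methoxymethyl group and belongs to the five-membered carbocycle. The ether oxygen stands two bonds from C1. C8 is its neighbour in that ring and carries one hydrogen.

The step drawn here, read from left to right, is a 1,3-dipolar cycloaddition of an azide to an alkene.

Now I commit to the bookkeeping. Two bonds have to form: N2-C1 and N6-C8. C1-C8 drops to a single bond. N2-N9 drops to a single bond. The new ring holds N2, N9, N6, C8 and C1, and it is fused to the carbocycle along C1-C8. Before I weigh these bonds, I fix one convention: the bond orders are of Wiberg's kind, in the IAO basis and the charges are IAO charges, at B3LYP-D3(BJ)/def2-SVP.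

What would one expect from the structures alone? The forecaster reasoned that the methylated N2 would meet resistance at C1, the carbon that becomes quaternary. It mistook the terminal N6 for the most nucleophilic nitrogen, which in an azide is the substituted one, here N2. The forecaster thought that C8 would be the easier carbon to reach. From this it expected N6-C8 to be further along than N2-C1 at the transition state. The forecaster guessed a distance for each forming bond, with N6-C8 the shorter of the two. For the height, it reasoned that an azide with no activating group and a trisubstituted alkene would be a poor electronic match. The forecaster guessed its barrier from that poor match.

Now I go to the transition state. The reacting atoms form a ring of five atoms there. The optimised structure has 2.20 Å for N2-C1 and 2.15 Å for N6-C8 at the transition state. The forecast of 2.35 Å for N2-C1 is 0.15 Å longer than the calculated value and counts as a hit. On the contact at C8, the forecast of 2.15 Å for N6-C8 is exactly the calculated value and counts as a hit. For scale, I set beside these an N2-C1 distance of 1.48 Å at the product end of the path and an N6-C8 distance of 1.48 Å.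

How far has each forming bond come? N2-C1 has made 30% of its change in bond order at the transition state, and N6-C8 has made 35% of its change in bond order. Concerning the two forming bonds, the blind forecast that N6-C8 would be further along than N2-C1 at the transition state stays open: the calculation does not settle it. The calculation assigns a synchronicity of 0.92 at the transition state. The old framework shows C1-C8 with a bond order of 1.50 at the transition state and N2-N9 with a bond order of 1.43. On average the two forming bonds stand at 32% of their change in bond order. The saddle point is early. The path has a single stage.

Which partner gives electrons? Partner B has given up 0.06 e of charge at the transition state, and partner A has taken up 0.06 e of charge at the transition state.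

Now I ask how high the step is. Unless something else is named, barriers are counted from the complex of the two partners and given in free energy (harmonic, 1 M), in the gas phase, at ωB97M-V/def2-TZVP//B3LYP-D3(BJ)/def2-SVP. The climb comes out as a barrier that comes to 25.9 kcal/mol above the complex of the two partners, in free energy (harmonic, 1 M) at ωB97M-V/def2-TZVP//B3LYP-D3(BJ)/def2-SVP in the gas phase. The blind forecast of 30.0 kcal/mol for the barrier in free energy (harmonic, 1 M) above the complex of the two partners at ωB97M-V/def2-TZVP//B3LYP-D3(BJ)/def2-SVP in the gas phase lies 4.1 kcal/mol over the calculated value. Where does the step end? I close it with a reaction energy of -20.7 kcal/mol between the minima at the two ends of the path, in free energy (harmonic, 1 M) at ωB97M-V/def2-TZVP//B3LYP-D3(BJ)/def2-SVP in the gas phase.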